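`FC(F)(F)[C:1]#[N+:8][O-:4].FC(F)[C:7](C(F)(F)F)=[O:5]`

The bonds to be made are C1-O5 and O4-C7, and you find both in `FC(F)(F)[C:1]#[N+:8][O-:4].FC(F)[C:7](C(F)(F)F)=[O:5]>>FC(F)[C@@:7]1(C(F)(F)F)[O:4][N:8]=[C:1](C(F)(F)F)[O:5]1`. As drawn, from left to right, this step is a 1,3-dipolar cycloaddition of a nitrile oxide to a carbonyl group.

What does the nitrile oxide bring? C1 carries a trifluoromethyl group and is joined by a triple bond to N8, and N8 is joined by a single bond to O4. Look at the formal charges: N8 bears a plus, O4 bears a minus, and the molecule as a whole is neutral. And the other molecule? Its carbonyl group joins C7 to O5 by a double bond. C7 bears a trifluoromethyl group and a difluoromethyl group, and the difluoromethyl carbon holds one hydrogen.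

Which atoms meet? C1 meets O5, and O4 meets C7. The nitrile oxide brings three atoms to the new ring, C1, N8 and O4, and the carbonyl group brings two, C7 and O5.

What has to give way for the new bonds? No bond breaks outright in this step. C1-N8 drops to a double bond, and O5-C7 drops to a single bond. O4-N8 is drawn as a single bond on both sides of the arrow. The fluorinated groups on C1 and C7 stay in place as drawn.

What is new in the product? You now have a five-membered ring, closed by the two new bonds. C7 bears two ring oxygens beside its two fluorinated groups and is drawn as a stereocentre, C1 bears O5 and its trifluoromethyl group, and the formal charges are gone.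

Electronic energies in the gas phase, barriers from the separated molecules; both levels on geometries from B3LYP-D3(BJ)/def2-SVP. The barrier of this step: 11.5 kcal/mol at M06-2X/def2-TZVP; 8.4 kcal/mol at ωB97M-V/def2-TZVP; the move, -3.1 kcal/mol. In its class, 42 steps computed alike, the same change comes to -3.3 kcal/mol in the median and to between -3.6 kcal/mol and -2.8 kcal/mol in eight of ten: this step lies inside that span. A next step of this class computed alike: its barrier at M06-2X/def2-TZVP plus the class's median, give or take 0.5 kcal/mol, is what to expect at ωB97M-V/def2-TZVP: it held in eight of ten or more of these steps. This step's own sum, 8.2 kcal/mol, misses its barrier at ωB97M-V/def2-TZVP by 0.2 kcal/mol: within the allowance; with nothing added the two barriers lie 3.1 kcal/mol apart; this step is itself among the 42 steps counted.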